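Which groups sit at the atoms that react? In `C[C:6]#[N+:8][N-:9][C:2](C1CCCC1)=[CH2:5]>>C[C:6]1=[N:8][N:9]=[C:2](C2CCCC2)[CH2:5]1`, a methyl group stands on C6 and a cyclopentyl group on C2, and C5 is a methylene end with two hydrogens.

The step drawn here, read from left to right, is a 1,5-electrocyclisation of an N-vinyl nitrile imine.

What is the molecule on the left? The reactant `[CH2:5]=[C:2]([N-:9][N+:8]#[C:6]C)C1CCCC1` is an open chain running C6, N8, N9, C2, C5. It carries formal charges, a plus on N8 and a minus on N9. C6 is triply bonded to N8, and C2 is doubly bonded to C5.

What is the molecule on the right? The product `C[C:6]1=[N:8][N:9]=[C:2](C2CCCC2)[CH2:5]1` is a neutral five-membered ring with two adjacent nitrogens and two double bonds, each from a ring carbon to a nitrogen. C5 is the one saturated carbon of the ring.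

Which bond is new? C6-C5 forms, joining the two ends of the chain and closing the ring.

Which bonds are gone? None of the connections in the drawing is lost. Three drawn bonds differ in order between the two sides instead. C6-N8 drops to a double bond. C2-C5 drops to a single bond. N9-C2 rises to a double bond.

What becomes of the formal charges? Neither stands on the product side, where N8 and N9 are both neutral.

A single level serves throughout, B3LYP-D3(BJ)/def2-SVP in the gas phase, for geometries and harmonic frequencies too; throughout this class one molecule becomes another; both reaction energies are differences between the reactant and the product, each at its lowest located minimum, product side less reactant side.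

The correction of this step is +1.4 kcal/mol: its reaction energy is -39.6 kcal/mol in electronic energy and -38.2 kcal/mol with zero-point energy.

Every vibration keeps some energy even at absolute zero, its zero-point energy; no molecule is gained or lost here, so the correction reflects stiffer or softer vibrations, not more or fewer of them.

Over 14,077 computed steps of every class in which one molecule becomes another (up to 26 non-hydrogen atoms), the corrections have their median at 0.0 kcal/mol; -0.9 kcal/mol to +1.8 kcal/mol holds four in five; for any such step of a class not counted here the electronic reaction energy stands as the estimate; margin 1.8 kcal/mol.

+1.5 kcal/mol is the median correction of 133 counted steps of this one class; four in five of them lie from +1.2 kcal/mol to +1.7 kcal/mol; this step lies inside that range.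

To estimate the reaction energy with zero-point energy of a further step of this class, add 1.5 kcal/mol to its electronic reaction energy and allow 0.3 kcal/mol (how far that range reaches from its median); such a margin covers the correction alone and says nothing of how accurate either reaction energy is.

This step by the coarser rule: -39.6 kcal/mol unchanged, against -38.2 kcal/mol from the calculation, a gap of 1.4 kcal/mol, inside that rule's margin of 1.8 kcal/mol.

By the class's median, -39.6 kcal/mol plus 1.5 kcal/mol, the estimate for this step is -38.1 kcal/mol: a gap of 0.1 kcal/mol to the computed -38.2 kcal/mol, inside the class's margin of 0.3 kcal/mol; the nearer estimate is the class's. This step's electronic reaction energy is better taken from ωB97M-V/def2-TZVP, which on the same geometries gives -50.6 kcal/mol.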